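Question: for the step `COC[C:5]#[N+:2][N-:1][C:4](c1ccccc1)=[O:3]>>COC[c:5]1[n:2][n:1][c:4](-c2ccccc2)[o:3]1`, which bonds change between the labelled atoms, and what barrier does the calculation give for it among the steps of its class?

The step drawn here, read from left to right, is a ring closure of an N-acyl nitrile imine to a 1,3,4-oxadiazole.

One bond has to be made, C5-O3, and no bond has to be broken outright; three bonds change their order. C4-O3 is a double bond in the reactant, the carbonyl of a benzoyl group, and drops to a single bond. N1-C4 is a single bond in the reactant and rises to a double bond. C5-N2 is a triple bond in the reactant and a double bond in the product, with the ring written in localised bonds.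

The reactant holds an open chain of five atoms, in the order C5, N2, N1, C4, O3. C5 and O3 stand at its two ends, so the new bond C5-O3 closes the chain on itself. One molecule reacts, and no second molecule takes part. N2 carries a formal positive charge and N1 a formal negative charge, and these two nitrogens are bonded to each other. C5 bears a methoxymethyl group through its methylene carbon, and C4 bears a phenyl group. Neither substituent changes between the two structures.

The product holds a new five-membered ring of one oxygen, two nitrogens and two carbons, and no atom in it has a formal charge. C5 now bears O3, N2 and the methoxymethyl group; C4 bears O3, N1 and the phenyl group. No hydrogen moves, and reactant and product are isomers.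

Barriers from the reactant at its lowest located minimum, in electronic energy, in the gas phase, on geometries optimised at B3LYP-D3(BJ)/def2-SVP.

7.0 kcal/mol at B3LYP-D3(BJ)/def2-SVP, 4.4 kcal/mol at ωB97M-V/def2-TZVP: this step's barrier moves by -2.6 kcal/mol between the two.

Of its class 97 steps are computed alike: for them that move has a median of -1.6 kcal/mol, and eight of ten lie between -2.3 kcal/mol and -1.4 kcal/mol: this step lies under the lower end of that span.

What to allow for on a next step of this class computed alike: 0.7 kcal/mol around the barrier at B3LYP-D3(BJ)/def2-SVP with the class's median added, as in eight of ten or more of these steps.

For this step the sum is 5.4 kcal/mol and the barrier at ωB97M-V/def2-TZVP 4.4 kcal/mol: 1.0 kcal/mol apart, outside the allowance; without the median added the miss is 2.6 kcal/mol; this step is one of the 97 steps counted.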